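What can be read off the drawn structures? The diene `[CH2:5]=[CH:7][C:1](=[CH2:3])F` carries a fluorine on C1, an inner carbon, and its two methylene ends are C3 and C5. The partner `O=C1C=CC(=O)[C:6](Br)=[CH:9]1` is a ring of six atoms with two carbonyl groups; its reacting double bond C6-C9 bears a bromine on C6 and a hydrogen on C9, and each of these carbons stands next to a carbonyl carbon.

Which bonds must change? C5-C6 forms and C3-C9 forms. C5-C7 drops to a single bond, C1-C3 drops to a single bond, C6-C9 drops to a single bond, and C7-C1 rises to a double bond. The product is `O=C1C=CC(=O)[C@:6]2(Br)[CH2:5][CH:7]=[C:1](F)[CH2:3][C@H:9]12`, in which C6 has four non-hydrogen neighbours. The reacting atoms make a ring of six atoms at the saddle point, and its shape is exo.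

How high would one put the climb from the structures alone? The forecaster reasoned that two carbonyl groups make the quinone double bond a willing acceptor. It thought that the bromine on C6 and the fluorine on the diene should each add something to the cost. For the reaction energy, the forecaster reasoned that trading two pi bonds for two sigma bonds should pay, but that the lost conjugation of one enone and the new quaternary carbon should take part of the gain back.

An energy now needs its convention: what follows is electronic energy at ωB97M-V/def2-TZVP on geometries from B3LYP-D3(BJ)/def2-SVP in the gas phase wherever nothing else is named, with each barrier counted from the separated molecules. The saddle point then stands as an 18.4 kcal/mol barrier in electronic energy above the separated molecules at ωB97M-V/def2-TZVP//B3LYP-D3(BJ)/def2-SVP in the gas phase. On the height of the climb, the blind forecast of 13.0 kcal/mol for the barrier in electronic energy above the separated molecules at ωB97M-V/def2-TZVP//B3LYP-D3(BJ)/def2-SVP in the gas phase lies 5.4 kcal/mol under the calculated value. The blind forecast of -28.0 kcal/mol for the reaction energy in electronic energy between the separate, relaxed molecules of the two sides at ωB97M-V/def2-TZVP//B3LYP-D3(BJ)/def2-SVP in the gas phase lies 17.8 kcal/mol over the calculated value.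

What does the kind of energy do to this number? As a start, going from electronic energy to electronic energy with zero-point energy at B3LYP-D3(BJ)/def2-SVP in the gas phase raises the barrier, counted from the separated molecules, by 1.3 kcal/mol. Next, going from electronic energy to enthalpy at B3LYP-D3(BJ)/def2-SVP in the gas phase moves the barrier, counted from the separated molecules, by 0.7 kcal/mol, which counts as about the same. With the thermal and entropic terms included, the same saddle point appears as a 33.8 kcal/mol barrier in free energy (low modes after Grimme, 1 atm) above the separated molecules at ωB97M-V/def2-TZVP//B3LYP-D3(BJ)/def2-SVP in the gas phase.

What is the standard state? It is the agreed concentration or pressure at which every species is taken, and for dissolved species the convention is one mole per litre. With that choice the calculation yields a 31.9 kcal/mol barrier in free energy (low modes after Grimme, 1 M) above the separated molecules at ωB97M-V/def2-TZVP//B3LYP-D3(BJ)/def2-SVP in the gas phase.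

From where is the count taken? The two partners can also be counted from the complex that they form, and this zero leads to a 22.0 kcal/mol barrier in electronic energy above the complex of the two partners at ωB97M-V/def2-TZVP//B3LYP-D3(BJ)/def2-SVP in the gas phase.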